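In the step `COC(=O)[CH2:8][C:9](C)(C)[Se@:4](C)=[O:1]>>COC(=O)[CH:8]=[C:9](C)C.C[Se:4][OH:1]`, the ester group sits on C8 and the selenium atom Se4 sits on the neighbouring carbon C9. As drawn, from left to right, this step is a selenoxide syn elimination. The reactant `COC(=O)[CH2:8][C:9](C)(C)[Se@:4](C)=[O:1]` is a methyl ester whose carbonyl carbon is joined to C8. C8 is a methylene carbon: it bears H8, a second hydrogen, the ester group and C9. C9 bears no hydrogen; its four bonds go to C8, to Se4 and to two methyl groups. Se4 carries a methyl group of its own and is doubly bonded to O1. H8 passes from C8 to O1: the H8-C8 bond breaks and the H8-O1 bond forms. The C9-Se4 bond breaks in the same step, and C8-C9 rises to a double bond. The step gives two molecules. In the unsaturated ester `COC(=O)[CH:8]=[C:9](C)C`, C8 bears one hydrogen beside the new double bond. In `C[Se:4][OH:1]`, Se4 is singly bonded to O1, and O1 bears the former H8. Counted from the reactant at its lowest located minimum: electronic energies, gas phase, geometries from B3LYP-D3(BJ)/def2-SVP throughout. At B3LYP-D3(BJ)/def2-SVP this step's barrier is 10.3 kcal/mol, at B3LYP-D3(BJ)/def2-TZVP 13.5 kcal/mol: a move by +3.2 kcal/mol. The moves of 151 steps computed alike in its class have the median +2.6 kcal/mol; eight of ten moves range from +1.6 kcal/mol to +3.2 kcal/mol: this step lies at the upper edge of that span. Take what B3LYP-D3(BJ)/def2-SVP gives for the barrier of a next step computed alike, add the class's median, and the result estimates the B3LYP-D3(BJ)/def2-TZVP barrier within an allowance of 1.0 kcal/mol: in eight of ten cases or more a counted step stayed within the allowance. Left as it stands, this step's 10.3 kcal/mol at B3LYP-D3(BJ)/def2-SVP lies 3.2 kcal/mol from its barrier at B3LYP-D3(BJ)/def2-TZVP; the sum with the median is 12.9 kcal/mol, 0.6 kcal/mol the distance left: within the allowance. None of the 151 steps counted is this step.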